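Every bond stays in place on both sides of this step, and the start and the end are drawn alike. Here is the molecule: `c1cc(Cl)c[cH:9][c:7]1-[c:4]1[n:8]n([n:2][c:11]1-[c:5]1[c:1]([Cl:3])cc(c[cH:6]1)Cl)C(NC1CCCCC1)=O`. I begin with where my numbers come from. Both geometries and energies were produced by OrbMol v2, which is a neural network potential. Now I read the drawing. A triazole ring sits at the centre. Its middle nitrogen carries a carbonyl, and that carbonyl leads through an amide nitrogen to a cyclohexyl ring. I set that arm aside, as it points away from the part I care about. C11 holds a dichlorophenyl ring through C11-C5, and that is the bond I watch. The motion is a turn around the bond between two aromatic rings, through the flat form. Around C11-C5, C4 bears an aryl ring, N2 is bare, C1 bears a chlorine and C6 bears a hydrogen. The second chlorine on that ring sits out on the far edge, in line with the axis. The ring on C4 has its own chlorine opposite C7. Going through the plane brings C4 past C6 and N2 past C1. The drawing leaves several things open. How far out of the triazole plane does the ring sit at the outset? Does the top lie exactly in the plane? Which atoms get nearest on the edge with C6? How tight is the edge that holds the chlorine? What happens to the angle at C5 as the ring swings through? Does the ring on C4 stay still? How much energy does the passage cost? Do the start and the end sit level? I note the reference behind the numbers before I read them. The potential imitates ωB97M-V in def2-TZVPD. I take the shape first. The angle between the two ring planes moves from about 65° through 1° at the top to about 65°. The torsion angle C4-C11-C5-C1 measures 179° at the top. Where C4 passes C6, the nearest approach is C7···H6 at 2.34 Å. On the edge where N2 faces C1, the closest contact at the top is N2···Cl3 at 2.90 Å. At the outset the angle C11-C5-C1 is 123°, at the top 125°, at the finish 122°. A turn about C4-C7 comes with the motion. Now I turn to the energies. Gas-phase electronic energy is meant, measured from the starting form. The passage costs a 5.5 kcal/mol barrier. The path started from one initial conformer. The end minus the start comes to 0.1 kcal/mol, and the two count as level. Only this passage was computed, not the one that brings C4 past C1.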